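To get from one side of `CCO[C:9](/[CH:6]=[CH:8]/COC[CH:2]=[CH2:3])=[CH2:4]>>CCO[C:9]1=[CH:6][C@@H:8]2COC[C@H:2]2[CH2:3][CH2:4]1` to the other, you have to make two bonds, C8-C2 and C4-C3. What happens to the double bonds? C6-C9 rises to a double bond, and C8-C6, C9-C4 and C2-C3 each drop to a single bond. Now read the reactant along its chain. C9 carries the ethoxy group and the methylene end C4. From C9 you pass C6 and reach C8, and from C8 a methylene, an oxygen and another methylene take you to C2, whose double bond ends in the methylene C3.

And the product? Walk around the new carbon ring and you count six atoms: C9, C6, C8, C2, C3 and C4. The ring with the oxygen has five atoms and shares C8-C2 with the carbon ring. The ethoxy group stays on C9, which now has its double bond to C6. As drawn, from left to right, this step is an intramolecular Diels-Alder reaction.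

The saddle point of this step and the minima on both sides were optimised at B3LYP-D3(BJ)/def2-SVP, and every other level you meet today is a single point on those structures. At the saddle point the ring fusion is trans. So what is open? How high does the barrier stand? And how far does the number differ when you keep the structures and change the level? Unless something else is named, barriers are counted from the reactant at its lowest located minimum and given in electronic energy, in the gas phase, at B3LYP-D3(BJ)/def2-SVP.

Take the shifts before the barriers. Begin with the level that shares the functional's name and carries another basis set: set against B3LYP-D3(BJ)/def2-SVP, B3LYP/6-31G(d)//B3LYP-D3(BJ)/def2-SVP raises the barrier, counted from the reactant at its lowest located minimum, by 4.5 kcal/mol (this shift includes the effect of dropping the dispersion correction); both barriers are in electronic energy in the gas phase. Now you keep the basis set and take another functional: set against B3LYP-D3(BJ)/def2-SVP, PBE0-D3(BJ)/def2-SVP//B3LYP-D3(BJ)/def2-SVP lowers the barrier, counted from the reactant at its lowest located minimum, by 2.7 kcal/mol; both barriers are in electronic energy in the gas phase. Then you change both functional and basis set: set against B3LYP-D3(BJ)/def2-SVP, ωB97M-V/def2-TZVP//B3LYP-D3(BJ)/def2-SVP raises the barrier, counted from the reactant at its lowest located minimum, by 5.0 kcal/mol; both barriers are in electronic energy in the gas phase.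

With the shifts in hand, what do the barriers themselves come to? Level after level on the same structures (the saddle point and the minima on both sides, from B3LYP-D3(BJ)/def2-SVP), the barrier in electronic energy above the reactant at its lowest located minimum in the gas phase reads 25.8 kcal/mol at B3LYP-D3(BJ)/def2-SVP, 30.3 kcal/mol at B3LYP/6-31G(d), 23.1 kcal/mol at PBE0-D3(BJ)/def2-SVP and 30.8 kcal/mol at ωB97M-V/def2-TZVP.

What about the step as a whole, from reactant to product? Keep the same order of levels, and you start from a reaction energy of -33.9 kcal/mol at B3LYP-D3(BJ)/def2-SVP in the gas phase, in electronic energy, between the reactant and the product, each at its lowest located minimum. Beside it stands a reaction energy of -30.6 kcal/mol at B3LYP/6-31G(d)//B3LYP-D3(BJ)/def2-SVP in the gas phase, in electronic energy, between the reactant and the product, each at its lowest located minimum. The next level brings a reaction energy of -44.9 kcal/mol at PBE0-D3(BJ)/def2-SVP//B3LYP-D3(BJ)/def2-SVP in the gas phase, in electronic energy, between the reactant and the product, each at its lowest located minimum. The last one brings a reaction energy of -36.6 kcal/mol at ωB97M-V/def2-TZVP//B3LYP-D3(BJ)/def2-SVP in the gas phase, in electronic energy, between the reactant and the product, each at its lowest located minimum.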